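Note to self, start with the groups on the reacting atoms as drawn: `CC(=O)[N-:9][N+:3](C)=[CH2:2].O=C[CH:6]=[CH2:5]>>CC(=O)[N:9]1[N:3](C)[CH2:2][C@H:6](C=O)[CH2:5]1`. The step drawn here, read from left to right, is a 1,3-dipolar cycloaddition of an azomethine imine to an alkene.

The azomethine imine `[CH2:2]=[N+:3](C)[N-:9]C(C)=O` has three atoms in a row to keep track of: N9, N3 and C2. N9 carries the formal negative charge and an acetyl group, with the carbonyl carbon of that group bonded straight to it. N3, in the middle, carries the formal positive charge and a methyl group. C2 is a methylene end, double-bonded to N3, with two hydrogens and no substituent. The alkene `[CH2:5]=[CH:6]C=O` has two carbons to watch. C6 bears a formyl group and one hydrogen, and C5 is the terminal methylene with two hydrogens.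

Now the pairing of the ends. C2, the methylene end of the imine, meets C6, the carbon with the formyl group. N9, the acetylated nitrogen, meets C5, the terminal methylene. So C2-C6 forms and N9-C5 forms, one new carbon-carbon bond and one new nitrogen-carbon bond. C2-N3 drops to a single bond, and C6-C5 drops to a single bond. N9 and N3 stay bonded to each other, and the acetyl, methyl and formyl groups come through untouched.

The product `CC(=O)[N:9]1[CH2:5][C@@H:6](C=O)[CH2:2][N:3]1C` is neutral and has a new five-membered ring of N9, N3, C2, C6 and C5. Its two ring nitrogens are neighbours, N9 with the acetyl group and N3 with the methyl group, and C6 is now a stereocentre bearing the formyl group. The saddle point of this step has the shape exo, with the formyl group's C=O turned s-trans to the reacting C6-C5 double bond.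

On geometries from B3LYP-D3(BJ)/def2-SVP throughout: electronic energies in the gas phase, with barriers from the complex of the two partners. From the separated molecules this step's barrier at B3LYP-D3(BJ)/def2-SVP reads 1.6 kcal/mol; they first bind to a complex 3.1 kcal/mol below them, and from that complex the barriers here are counted. One caution: in a basis of this size each partner borrows the other's basis functions once the two are close, which lowers the complex and the transition state by a few kcal/mol against the separated molecules (basis-set superposition). This step's barrier is 4.7 kcal/mol at B3LYP-D3(BJ)/def2-SVP and 7.8 kcal/mol at ωB97M-V/def2-TZVP: it moves by +3.1 kcal/mol. In its class, 133 steps computed alike, the same change comes to +3.7 kcal/mol in the median and to between +2.5 kcal/mol and +4.4 kcal/mol in eight of ten: this step lies inside that span. Add the class's median to a barrier at B3LYP-D3(BJ)/def2-SVP: in eight of ten or more of these steps the sum lay within 1.2 kcal/mol of the barrier at ωB97M-V/def2-TZVP; on a next step of the class allow for as much. For this step too the sum came within the allowance: 8.4 kcal/mol, 0.6 kcal/mol from its barrier at ωB97M-V/def2-TZVP; taken as it is, the barrier at B3LYP-D3(BJ)/def2-SVP misses that at ωB97M-V/def2-TZVP by 3.1 kcal/mol; this step is itself among the 133 steps counted.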